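Notes to self, starting from the drawing. The reacting atoms are the four ring carbons of `O=[C:6]1[CH2:5][C@@H:2](C2CC2)[CH2:9]1`, and the list of what sits on them is quickly made. C6 carries the carbonyl oxygen. C2 is the one ring carbon with no bond to C6, and it carries a cyclopropyl group and one hydrogen. C5 and C9 are plain methylene carbons, and each of them has C6 as one ring neighbour and C2 as the other. Read as a whole, the molecule is a neutral ketone built on a four-membered carbon ring, with a three-membered carbon ring attached to it through a single bond. The carbonyl group and the cyclopropyl group therefore sit on opposite corners of the ring, and each methylene lies next to both of them.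

The whole step, with labels: `O=[C:6]1[CH2:5][C@@H:2](C2CC2)[CH2:9]1>>O=[C:6]=[CH2:5].C1CC1[CH:2]=[CH2:9]`. One molecule goes in and two come out. C5-C2 breaks, C9-C6 breaks, C5-C6 rises to a double bond and C2-C9 rises to a double bond. The four-membered ring is gone at the end of this.

Now to where everything ends up. One product is ketene, `[CH2:5]=[C:6]=O`. It holds C6 with its oxygen, and C5 is its terminal methylene. The other product is vinylcyclopropane, `[CH2:9]=[CH:2]C1CC1`. It holds C2, still with its hydrogen and its cyclopropyl group, and C9 is its terminal methylene. The three-membered ring is drawn the same on both sides of the arrow, and in the product it hangs directly on the new alkene carbon C2. The carbonyl oxygen stays on C6 throughout, drawn with its double bond on both sides.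

As drawn, this reaction is a [2+2] cycloreversion of a cyclobutanone to a ketene and an alkene; a card of that class is counted over 32 such reactions that we have computed ourselves, each with a path that joins its two ends; all of them start from a 2-substituted cyclobutanone or a 3-substituted cyclobutanone. The level is ωB97M-V/def2-TZVP//B3LYP-D3(BJ)/def2-SVP in the gas phase, the energies are electronic, and a barrier counts from the minimum at the reactant end of the path. From 49.3 kcal/mol to 58.6 kcal/mol run the middle eight tenths of the card's barriers; the median of all is 55.2 kcal/mol. The card's test on itself: each member is left out in turn and given the median of the others; the mean absolute error is 3.6 kcal/mol, and 41% of the estimates lie within two kcal/mol. Left out in its turn, this reaction is given 55.3 kcal/mol. Calculated, the barrier is 50.0 kcal/mol. That lies inside the span of the card's middle eight tenths. The estimate is 5.3 kcal/mol too high; this miss is larger than the card's mean error, 3.6 kcal/mol. At the saddle point, for C5-C2 the card's middle eight tenths run from 2.46 Å to 2.65 Å, the card's estimate is 2.58 Å, the calculated length 2.59 Å; for C9-C6 the card's middle eight tenths run from 1.68 Å to 1.81 Å, the card's estimate is 1.73 Å, the calculated length 1.69 Å. Judged by how far the bond changes have come, the transition state is central.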